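What exactly changes in this step, atom by atom, and what stands next to the atoms that react?

Start with the drawing: `Clc1cccc([C:3]#[N+:1][CH-:6][C:9]2=[C:10]([CH3:4])CCC2)c1>>Clc1cccc(/[CH:3]=[N:1]/[CH:6]=[C:9]2/CCC[C:10]2=[CH2:4])c1`

The step drawn here, read from left to right, is a [1,6] shift of hydrogen from a methyl group, cis to the dipole on the far carbon of the vinyl group, to the nitrile carbon of a C-vinyl nitrile ylide, giving a 2-azatriene.

Take the receiving end of the chain. C3 carries a chlorophenyl ring, with the chlorine meta to the ring carbon attached to C3, and a triple bond joins C3 to N1, which bears the formal positive charge. N1 is bonded to C6, a carbon with one hydrogen and the formal negative charge. C6 is bonded to C9, and a double bond joins C9 to C10. These two carbons are neighbours in a five-membered carbon ring, closed by three methylene groups. C10 also carries the methyl group of C4, and H4 is one of the three hydrogens on that methyl group. Counting along the chain from C4, the atoms are C10, C9, C6, N1 and C3.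

Now the bonds. H4 passes from C4 to C3: H4-C4 breaks and H4-C3 forms. C4-C10 rises to a double bond, which makes C4 a methylene end. C9-C6 rises to a double bond, and C10-C9 drops to a single bond. The carbon-nitrogen triple bond at C3 is drawn as a double bond in the product, where C3 holds the former H4 and the aryl ring. The product as drawn carries no formal charge, and its three double bonds alternate with single bonds along the chain from C4 to C3.

The barriers told here are electronic energies, all at B3LYP-D3(BJ)/def2-SVP; as its zero a barrier has the reactant at its lowest located minimum; nothing was optimised in a solvent model: the gas-phase geometries are kept, and the energy in such a model is computed on them as they are.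

The barrier of this step is 14.3 kcal/mol in the gas phase, 14.9 kcal/mol in a conductor-like polarizable continuum model of toluene; that makes a shift of +0.6 kcal/mol.

Among the steps counted for the class, 166 in all, a median shift of +0.6 kcal/mol is found, and a span of +0.4 kcal/mol to +0.8 kcal/mol for eight of ten; this step, itself counted, lies within that span.

For a further step that belongs to this class, the barrier in the conductor-like model of toluene is estimated as the one in the gas phase plus 0.6 kcal/mol; the margin on that is 0.2 kcal/mol, the farthest that the span runs from its median; the margin speaks of the shift alone and leaves open whether the continuum model is right.

For the step at hand, 14.3 kcal/mol plus 0.6 kcal/mol gives 14.9 kcal/mol, the very value computed in the conductor-like model of toluene, to the tenth; with nothing added the gap would be 0.6 kcal/mol.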